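In `[CH2:1]=[CH:9][C:2](=[CH2:3])C#N` a cyano group sits on C2, an inner carbon of the diene, and C2 is double-bonded to the methylene end C3. Its neighbour C9 carries one hydrogen and is double-bonded to the second methylene end, C1. In `C[C:4](=[S:7])c1ccco1` the carbon C4 carries a methyl group and a furan ring, and it is double-bonded to the sulfur S7. The step as drawn is `N#C[C:2]([CH:9]=[CH2:1])=[CH2:3].C[C:4](c1ccco1)=[S:7]>>C[C@@:4]1(c2ccco2)[CH2:3][C:2](C#N)=[CH:9][CH2:1][S:7]1`.

As drawn, from left to right, this step is a hetero-Diels-Alder reaction of a diene with a thiocarbonyl compound.

Two bonds form: C3-C4 and C1-S7. C4-S7 drops to a single bond, C3-C2 and C9-C1 drop to single bonds, and C2-C9 rises to a double bond. The product `C[C@@:4]1(c2ccco2)[CH2:3][C:2](C#N)=[CH:9][CH2:1][S:7]1` holds a ring of six atoms, five carbons and one sulfur, and the cyano group stays on C2. The saddle point in the calculation is exo, and its reacting atoms form a ring of six atoms.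

How high is this saddle point? From which starting point is that height counted, and what becomes of the number on the same geometries at other levels?

Here the level is ωB97M-V/def2-TZVP//B3LYP-D3(BJ)/def2-SVP in the gas phase, energies are told in electronic energy and a barrier is measured from the separated molecules, save where something else is named. The step has a 14.0 kcal/mol barrier in electronic energy above the separated molecules at ωB97M-V/def2-TZVP//B3LYP-D3(BJ)/def2-SVP in the gas phase.

Where else can the count begin? The two partners can meet in a complex, and that minimum at the reactant end of the path is a starting point of its own. From there the step has a 16.7 kcal/mol barrier in electronic energy above the complex of the two partners at ωB97M-V/def2-TZVP//B3LYP-D3(BJ)/def2-SVP in the gas phase.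

How far apart do the two zeros lie on the level of the geometries? Counted from the complex of the two partners the barrier in electronic energy at B3LYP-D3(BJ)/def2-SVP in the gas phase is 4.5 kcal/mol higher than counted from the separated molecules. Keep basis-set superposition in mind: with a double-zeta basis, partners that sit close use each other's basis functions, so the complex and the saddle point both come out a few kcal/mol too low relative to the separated molecules.

Does the number stay the same when the geometries stay and the level changes? On the geometries optimised at B3LYP-D3(BJ)/def2-SVP, the saddle point's and those of the minima on both sides, the barrier in electronic energy above the separated molecules in the gas phase comes to 7.9 kcal/mol at B3LYP-D3(BJ)/def2-SVP, 19.5 kcal/mol at B3LYP/6-31G(d), 5.8 kcal/mol at PBE0-D3(BJ)/def2-SVP, 8.1 kcal/mol at PBE0-D3(BJ)/def2-TZVP and 14.0 kcal/mol at ωB97M-V/def2-TZVP.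

How far does each level move the barrier from the value on the geometry's own level? The calculation answers for the three levels with a shift of their own. Going from B3LYP-D3(BJ)/def2-SVP to B3LYP/6-31G(d)//B3LYP-D3(BJ)/def2-SVP, in electronic energy in the gas phase, raises the barrier, counted from the separated molecules, by 11.6 kcal/mol. Two levels remain, and they share a functional and differ in basis set. Going from B3LYP-D3(BJ)/def2-SVP to PBE0-D3(BJ)/def2-SVP//B3LYP-D3(BJ)/def2-SVP, in electronic energy in the gas phase, lowers the barrier, counted from the separated molecules, by 2.1 kcal/mol. Going from B3LYP-D3(BJ)/def2-SVP to PBE0-D3(BJ)/def2-TZVP//B3LYP-D3(BJ)/def2-SVP, in electronic energy in the gas phase, moves the barrier, counted from the separated molecules, by 0.2 kcal/mol: the two values count as about the same.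

Where does the step lead? The path ends at the ring of the product.

The step has a reaction energy that comes to -31.3 kcal/mol in electronic energy between the minima at the two ends of the path at ωB97M-V/def2-TZVP//B3LYP-D3(BJ)/def2-SVP in the gas phase.

It also has a reaction energy that comes to -25.2 kcal/mol in electronic energy between the minima at the two ends of the path at B3LYP-D3(BJ)/def2-SVP in the gas phase.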